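Look at this step with me: `COc1cccc([S@@:7](=O)[O:8][CH2:1][CH:3]=[CH2:2])c1>>COc1cccc([S@:7](=O)([CH2:2][CH:3]=[CH2:1])=[O:8])c1`. The step drawn here, read from left to right, is a [2,3] rearrangement of an allyl sulfinate to an allyl sulfone. Which bonds have to be made and broken? C2-S7 forms as the new bond, and C1-O8 breaks. What is the molecule on the left? It is the allyl sulfinate: S7 carries an aryl ring with a methoxy group meta to sulfur, an oxygen drawn double, and O8 by a single bond, and O8 in turn holds the allyl chain at C1. Where do you find the alkene there? Between C2 and C3, with C2 a terminal methylene, C3 a carbon carrying one hydrogen, and C1 a methylene joined to O8. Now the right-hand side: what have you got? The allyl sulfone, where S7 bears the aryl ring, two oxygens drawn double and one carbon. That carbon is C2, a methylene on this side. C2-C3 drops to a single bond, C3-C1 rises to a double bond, and C1 stands as the terminal methylene of the chain. What has become of O8? O8-S7 rises to a double bond, and O8 carries no carbon on the product side. One set of geometries, optimised at B3LYP-D3(BJ)/def2-SVP, serves both levels; reaction energies are differences between the reactant and the product, each at its lowest located minimum; electronic energies in the gas phase are used throughout. For this step the calculation gives a reaction energy of 1.4 kcal/mol at B3LYP-D3(BJ)/def2-SVP and of -12.6 kcal/mol at ωB97M-V/def2-TZVP, a shift of -14.0 kcal/mol; the two levels give the reaction energy opposite signs. Within the class, over 97 counted steps, the median shift is -14.6 kcal/mol and eight of ten fall between -15.5 kcal/mol and -13.5 kcal/mol; this step is among those counted and lies inside that span. Given a further step of the class, take 14.6 kcal/mol off its reaction energy at B3LYP-D3(BJ)/def2-SVP to estimate the one at ωB97M-V/def2-TZVP, usually to within 1.1 kcal/mol, as far as that span reaches from the median; the margin is on the shift between the two levels alone, not on how accurate either level is. Worked on this step, 1.4 kcal/mol less 14.6 kcal/mol makes -13.2 kcal/mol; the calculation at ωB97M-V/def2-TZVP has -12.6 kcal/mol, a gap of 0.6 kcal/mol, inside the margin.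

How often such an estimate holds was counted on some computed cases of the class; for further cases it may hold less often.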